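On seeing `[CH3:3][CH:7](N)[CH:6](C)[N:2]=O` and its two products, the forecaster thought of a methyl group that has to travel. The drawn structures say what must happen: C3-N2 forms, C7-C3 breaks, C6-N2 breaks, and the fragments `C/[CH:6]=[CH:7]/N` and `[CH3:3][N:2]=O` part. The reacting atoms C3, C7, C6 and N2 make up a ring of four atoms at the transition state.

How costly should such a transfer be? The forecaster reasoned that a saturated carbon has no spare orbital with which to bridge two partners. It reasoned that the methyl carbon would have to flatten while held by both ends at once. The forecaster argued that a ring of four atoms would align the breaking bonds poorly with the new pi bond. It thought that the amino group on C7 and the lone pair on N2 could help somewhat, but it held that neither would change the character of the step. The barrier was therefore expected to be of the size of a homolytic cleavage of a carbon-carbon bond.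

What should the saddle point look like? The forecaster pictured the methyl carbon roughly midway between its old and new partner, and it expected the new bond to nitrogen to be stretched accordingly. It guessed that the bond from C6 to nitrogen would also be strongly elongated. The forecaster judged bond making and bond breaking to be alike in extent, and it expected a transition state in the middle of the path.

Where do the atoms stand in the calculation? Geometry comes before energy. The reactant minimum has a C7-C3 distance of 1.53 Å at the reactant end of the path and a C6-N2 distance of 1.50 Å. At the saddle point the calculation gives lengths of 2.01 Å for C3-N2 and 2.29 Å for C7-C3 and 1.62 Å for C6-N2 at the transition state. On the far side, the finished bond of the nitroso product shows a C3-N2 distance of 1.48 Å at the product end of the path.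

How far has each bond changed? A convention is needed here: by bond order is meant the Wiberg bond order in the IAO basis, by charge the IAO charge, at B3LYP-D3(BJ)/def2-SVP. By this count C7-C3 stands at 68% of its change in bond order at the transition state, and C3-N2 stands at 47% of its change in bond order. For the third bond, C6-N2 stands at 20% of its change in bond order. The calculation also finds that the bond order of C6-N2 at the transition state, 0.78, is larger than that of C7-C3, 0.32. The bond between the two ring carbons that stay joined appears as C6-C7 with a bond order of 1.10 at the transition state.

In which sequence do the events come? As the calculation has it, the path runs in two stages through a single transition state, with no minimum between them. Within that path, along the path C7-C3 changes before C6-N2, and along the path C6-N2 lags behind C3-N2.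

Does charge build up on the travelling carbon? The calculation gives a charge of -0.40 e on C3 at the reactant end of the path and a charge of -0.44 e on C3 at the transition state.

How high is the climb? For the energies, what follows is electronic energy at ωB97M-V/def2-TZVP on geometries from B3LYP-D3(BJ)/def2-SVP in the gas phase wherever nothing else is named, with each barrier counted from the minimum at the reactant end of the path. The calculation gives a 66.4 kcal/mol barrier in electronic energy above the minimum at the reactant end of the path at ωB97M-V/def2-TZVP//B3LYP-D3(BJ)/def2-SVP in the gas phase. The two ends of the path are separated by a reaction energy of 20.5 kcal/mol in electronic energy between the minima at the two ends of the path at ωB97M-V/def2-TZVP//B3LYP-D3(BJ)/def2-SVP in the gas phase.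

Now the guesses, one at a time. On the height of the climb, the blind forecast of 65.0 kcal/mol for the barrier in electronic energy above the minimum at the reactant end of the path at ωB97M-V/def2-TZVP//B3LYP-D3(BJ)/def2-SVP in the gas phase came out 1.4 kcal/mol too low, which counts as a hit. On the new bond to the methyl carbon, the blind forecast of 2.15 Å for C3-N2 at the transition state came out 0.14 Å too long, which counts as a hit. On the bond that releases the nitroso group, the forecast of 2.05 Å for C6-N2 came out 0.43 Å too long. The measure for the place of the saddle point is that on average the three forming and breaking bonds stand at 45% of their change in bond order. On that place, the blind forecast that the transition state would be central holds: the transition state is central.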